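In the reaction `C[C@:2]1(c2cccc(Cl)c2)[CH2:4][C:9](=O)[O:5]1>>C[C:2](c1cccc(Cl)c1)=[O:5].O=[C:9]=[CH2:4]`, C2 carries a methyl group and a meta-chlorophenyl group, C4 is a methylene carbon with two hydrogens, and C9 is a carbonyl carbon whose oxygen stands outside the ring. As drawn, from left to right, this step is a [2+2] cycloreversion of a beta-lactone to a ketene and a carbonyl compound.

The reactant `C[C@:2]1(c2cccc(Cl)c2)[CH2:4][C:9](=O)[O:5]1` is one neutral molecule built around a four-membered ring. Read around that ring, C2 is linked to C4, C4 to C9, C9 to O5, and O5 back to C2. O5 is the ring oxygen, and with C9 and its outer oxygen it makes up a cyclic ester. C2 has four different substituents and no hydrogen: O5, C4, the methyl group and the aryl ring. It is the one stereocentre of the molecule. The chlorine stands meta to the aryl carbon attached to C2.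

Two bonds of the ring break: C4-C2 and O5-C9. These two lie opposite each other in the ring. The other two ring bonds stay, and each of them rises to a double bond: C4-C9 and C2-O5. The bonds to the methyl group, to the aryl ring and to the outer oxygen of C9 are absent from the list of bonds that change, and C4 keeps both of its hydrogens. No atom carries a formal charge on either side of the reaction as drawn.

The ring is gone in the products, which are two separate neutral molecules, `C[C:2](=[O:5])c1cccc(Cl)c1` and `[CH2:4]=[C:9]=O`. In the ketone, O5 is a carbonyl oxygen on C2, and C2 is no longer a stereocentre. In the ketene, C9 bears double bonds to C4 and to its oxygen, and C4 is a terminal methylene.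

In this class one molecule passes through the saddle point; level, geometries and harmonic frequencies: B3LYP-D3(BJ)/def2-SVP; an ideal gas, 298.15 K, 1 atm; barriers count from the reactant at its lowest located minimum. From electronic to Gibbs free energy a barrier adds three changes: zero-point energy, thermal enthalpy, and entropy times minus the temperature. The barrier goes from 47.6 kcal/mol in electronic energy to 44.5 kcal/mol in free energy: by -3.1 kcal/mol. By itself the entropy term is -0.7 kcal/mol: on one molecule's way to the saddle point, translation and nearly all rotation stay as they were. 166 reactions of the class are counted: their median correction is -3.4 kcal/mol, and four of five run from -4.2 kcal/mol to -2.7 kcal/mol; here it lies inside that range. What to try on a further reaction of the class: take off 3.4 kcal/mol, allow a margin of 0.8 kcal/mol; at least four cases in five stayed inside that. 47.6 kcal/mol less 3.4 kcal/mol leaves 44.2 kcal/mol; computed: 44.5 kcal/mol; the gap, 0.3 kcal/mol, lies inside the margin.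

How often such an estimate holds was counted on some computed cases of the class; for further cases it may hold less often.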